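`N/[CH:6]=[C:2](\N)N[CH:4]=O` is the starting structure of the first reaction, and `CC(=O)[N:7](C)[CH:8]=[CH2:11]` is the starting structure of the second reaction. Each is one open-chain molecule in which an amide nitrogen is attached to one end of a carbon-carbon double bond. The case deserves discussion both for what the two drawings share and for what they do not share.

The first reaction starts from a formamide. Its carbonyl carbon is C4, which carries the oxygen atom, the hydrogen H4 and the amide nitrogen. The amide nitrogen keeps one hydrogen of its own and is bonded to C2. C2 is one end of the double bond and also bears an amino group. The other end is C6, which bears a second amino group and one hydrogen. Counting through the drawing gives seven bonds to hydrogen: two in each amino group, one on the amide nitrogen, one on C6 and the formyl bond at C4.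

The whole change is `N/[CH:6]=[C:2](\N)N[CH:4]=O>>N[CH2:6][C:2]1(N)N[C:4]1=O`. Two bonds form and one breaks. C4-H4 breaks, and C6-H4 forms at the alkene carbon that is not attached to the amide nitrogen. C2-C4 forms between the formyl carbon and the alkene carbon that holds the amide nitrogen. C2-C6 drops to a single bond. At the saddle point the reacting atoms C2, C4, H4 and C6 form a ring of four atoms. In the product `N[CH2:6][C:2]1(N)N[C:4]1=O`, C2, the amide nitrogen and C4 make up a ring of three atoms, with the carbonyl oxygen still on C4. C6 has become a methylene carbon that holds its amino group. C2 is now a saturated carbon with four neighbours: the ring nitrogen, C4, its amino group and C6. The ring and the aminomethyl group are there at the end and were not there at the start; the alkene and the formyl hydrogen are gone.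

The second reaction starts from an acetamide. N7 carries three carbon substituents: the acetyl group, a methyl group and the vinyl group, whose inner carbon is C8 and whose terminal methylene carbon is C11. The molecule has no bond from nitrogen to hydrogen. Its nine bonds to hydrogen all end at carbon: three in each methyl group, one on C8 and two on C11.

The change is `CC(=O)[N:7](C)[CH:8]=[CH2:11]>>CC(=O)[N@@+:7]1(C)[CH2:11][CH-:8]1`. One bond forms: N7-C11 forms between the amide nitrogen and the terminal carbon of its own vinyl group. No bond of the drawing breaks. C8-C11 drops to a single bond. The reacting atoms N7, C8 and C11 form a ring of three atoms at the saddle point, and the same three atoms are the ring of the product `CC(=O)[N@@+:7]1(C)[CH2:11][CH-:8]1`. There N7 has four bonds and a formal positive charge, C8 keeps its one hydrogen and carries a formal negative charge, and C11 remains a methylene carbon. The acetyl group and the methyl group are drawn unchanged, both outside the ring.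

Set side by side, the drawings have several things in common. In both an amide nitrogen sits on an alkene carbon, in both the alkene is drawn as a single bond at the end, and in both the product contains a ring of three atoms of which one is the nitrogen. They part in much else. In the first reaction the new ring bond runs from carbon to carbon and takes the carbonyl carbon into the ring; in the second reaction it runs from nitrogen to carbon and the carbonyl group stays outside. The product of the first reaction is drawn without formal charges, the product of the second reaction with two. The first reaction's substituents are amino groups, the second reaction's are methyl groups. The two molecules differ in several respects at once, and the drawings isolate none of them. Read off the lists of changing bonds, one or more of the bonds that form or break in the first reaction end at a hydrogen atom, in the second reaction none does; both start from one molecule and end as one.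

All barriers here stand at ωB97M-V/def2-TZVP on geometries from B3LYP-D3(BJ)/def2-SVP in the gas phase; each barrier is counted from the minimum at the reactant end of the path. Zero-point and thermal terms come from a frequency calculation at B3LYP-D3(BJ)/def2-SVP, at 298.15 K. For the first reaction, in kcal/mol: 91.2 in electronic energy, 87.5 with zero-point energy, 86.9 as an enthalpy, 88.3 as a free energy (harmonic, 1 atm), 88.1 as a free energy (low modes after Grimme, 1 M). The barrier of the second reaction, kind by kind, in kcal/mol: 86.3 (electronic energy), 84.2 (with zero-point energy), 84.0 (enthalpy), 84.4 (free energy, harmonic, 1 atm), 84.5 (free energy, low modes after Grimme, 1 M). From 1 atm to 1 M neither free-energy barrier moves: in each reaction one species becomes one saddle point. What is left of the last step once the standard state is set aside, about -0.3 in the first reaction and about +0.1 kcal/mol in the second, is the low modes' treatment after Grimme.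

In the calculation, with the formyl hydrogen on the move in one case and heavy atoms alone joining in the other, adding zero-point energy moves the first reaction's barrier by -3.7 and the second reaction's by -2.1 kcal/mol: the first reaction's step is the lower by 1.6 kcal/mol. As to the bonds to hydrogen drawn in the formamide and in the acetamide, above 2,500 cm-1 the first reaction has seven modes in the reactant and six at the saddle point, the second nine and nine; in both the first count equals the number of bonds to hydrogen atoms; in the first reaction one bond to hydrogen breaks, C4-H4, and one such mode is missing at the saddle point; in the second reaction none breaks and none is missing. The formyl hydrogen's bond to carbon is the one that breaks; the first reaction's zero-point step has -4.3 from the modes above 2,500 cm-1 and +0.6 kcal/mol from all other modes together, the second's -0.5 and -1.6 kcal/mol: the part of the modes above 2,500 cm-1 is the lower in the first reaction, by 3.8 kcal/mol. For the pair drawn above, a hydrogen shift with ring closure beside a ring closure at nitrogen, the zero-point step is the lower where a hydrogen is among the atoms whose bonds form or break, as in 79 of 100 pairs of this kind. The modes above 2,500 cm-1 are the stretches of the bonds to hydrogen; in the first reaction the hydrogen whose bond breaks has no such stretch at the saddle point, and that stretch's zero-point energy comes off the barrier. The formyl hydrogen of the formamide travels from one carbon atom to another, and the first reaction's zero-point step, -3.7 kcal/mol, lies between the first and the last tenth of the 830 reactions from one molecule, where a hydrogen goes from carbon to carbon: median -3.7, first and last tenth -5.2 and -2.7 kcal/mol. In the acetamide the ring that closes counts three atoms, all of them carbon or nitrogen: -2.1 kcal/mol is the second reaction's zero-point step; the 665 reactions from one molecule with no hydrogen among the atoms whose bonds form or break, whose changing bonds close a ring of three, have a median of -1.8, with the first tenth at -2.6 and the last at -1.0 kcal/mol: it lies between the two tenths. With the two ring closures placed side by side, in electronic energy the first reaction's barrier is the higher by 4.9 kcal/mol, in free energy (low modes after Grimme, 1 M) by 3.6 kcal/mol: the gap has shrunk by 1.3 kcal/mol.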